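`CNC(=O)/[CH:6]=[CH:3]/[CH2:1][O:7][C:5]#[N:9]`

Note to self, start with the reacting atoms and what sits on them: C6 carries the methylamide carbonyl group and one hydrogen, C3 carries one hydrogen, C1 carries two hydrogens and O7, and O7 carries the cyano carbon C5: `CNC(=O)/[CH:6]=[CH:3]/[CH2:1][O:7][C:5]#[N:9]>>CNC(=O)[C@@H:6]([CH:3]=[CH2:1])[N:9]=[C:5]=[O:7]`.

The step drawn here, read from left to right, is a [3,3]-sigmatropic rearrangement of an allylic cyanate or thiocyanate to an isocyanate or isothiocyanate.

The reactant is a chain of four carbons: the amide carbonyl carbon, C6, C3 and C1. The amide nitrogen has one methyl group and one hydrogen, and that whole amide group stands outside the reacting atoms, attached to C6. The double bond between C3 and C6 is drawn trans, and it is the only carbon-carbon double bond in the reactant. C1 is a methylene linked through O7 to C5. C5 is triple-bonded to N9, and N9 has no other partner.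

Now read the reacting atoms as a string: C6, C3, C1, O7, C5, N9. At the saddle point these six atoms form a ring of six atoms, and the amide carbonyl group there is s-cis to the reacting C3-C6 double bond. One bond forms, N9-C6, joining the two ends of the string. One bond breaks, O7-C1, the middle link of the string. The other four bonds change order as drawn: C3-C6 drops to a single bond, C1-C3 rises to a double bond, C5-O7 rises to a double bond, and N9-C5 drops from a triple to a double bond. Every hydrogen stays on its atom, and reactant and product are isomers.

What is new in the product is at C6: it now bears the isocyanate nitrogen N9 beside its hydrogen, the amide carbonyl and a vinyl group, and it is drawn as a stereocentre of one configuration.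

Counted from the reactant at its lowest located minimum; in this class one molecule passes through the saddle point; all at B3LYP-D3(BJ)/def2-SVP in the gas phase, the geometries and harmonic frequencies too.

Added here is the change in zero-point energy, the energy that a molecule's vibrations keep even at absolute zero.

In electronic energy 12.0 kcal/mol, with zero-point energy 11.0 kcal/mol: this reaction's correction comes to -1.0 kcal/mol.

168 reactions of the class are counted: their median correction is -0.9 kcal/mol, and four of five run from -1.4 kcal/mol to -0.6 kcal/mol.

Among these reactions a correction of -0.9 kcal/mol brought the electronic barrier to the one with zero-point energy, within a margin of 0.5 kcal/mol, in at least four cases in five.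

Here: 12.0 kcal/mol less 0.9 kcal/mol leaves 11.1 kcal/mol, against 11.0 kcal/mol computed: 0.1 kcal/mol apart, inside the margin.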